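`CC(=O)[N-:2][N+:6](C)=[CH2:8].C1CC1[CH:7]=[CH2:1]`

One swap only: the group on C7 is cyclopropyl in `[CH2:1]=[CH:7]C1CC1` and methoxycarbonyloxy in `[CH2:1]=[CH:7]OC(=O)OC`. Cyclopropyl joins C7 through a ring carbon; methoxycarbonyloxy joins it through an oxygen, and that oxygen carries the carbonyl carbon. The other partner is `C=[N+](C)[N-]C(C)=O` in both reactions. Writing the step out once with labels: `CC(=O)[N-:2][N+:6](C)=[CH2:8].COC(=O)O[CH:7]=[CH2:1]>>COC(=O)O[C@H:7]1[CH2:8][N:6](C)[N:2](C(C)=O)[CH2:1]1`.

Where does the swap sit? Directly on a reacting atom. C7 gains a bond to C8, so the group hangs on one end of the new bond C8-C7. The other new bond, N2-C1, forms at the methylene end of the alkene. C7-C1 drops to a single bond; C8-N6 drops to a single bond too. The ring that closes holds C7, C8, N6, N2 and C1. Both products keep the group on C7, with the acetyl group on N2 and the methyl group on N6.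

Things to settle. What does the swap do to the barrier? Does the C8-C7 distance at the transition state answer to it? Does N2-C1, at the other end of the alkene, answer too? What happens to the charge on C7? And where does each reaction end?

Energies first. The level is ωB97M-V/def2-TZVP//B3LYP-D3(BJ)/def2-SVP in the gas phase and the energies are given in electronic energy, unless something else is named; a barrier is counted from the separated molecules. Each member's transition state is the endo one; the exo paths are not compared here. For the barrier, from the cyclopropyl member to the methoxycarbonyloxy member the barrier in electronic energy above the separated molecules at ωB97M-V/def2-TZVP//B3LYP-D3(BJ)/def2-SVP in the gas phase goes down by 1.7 kcal/mol, from 13.6 kcal/mol to 11.9 kcal/mol.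

Now the two transition states, side by side. The bond orders are of Wiberg's kind, in the IAO basis and the charges are IAO charges, at B3LYP-D3(BJ)/def2-SVP. As for position along the path, the transition state is early in both members. The bond at the swapped carbon is C8-C7; then comes N2-C1, then the charges on the atoms that are joining. The two members are about the same in the C8-C7 distance, the N2-C1 distance, the charge on C8, the charge on N2 and the charge on C1, all at the transition state.

That leaves C7 itself, the atom carrying the group. What charge sits there in each member? The charge on C7 at the transition state of the methoxycarbonyloxy member, 0.00 e, is more positive than that at the transition state of the cyclopropyl member, -0.17 e.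

And where does each reaction end, once the ring has closed? The reaction energy in electronic energy between the separate, relaxed molecules of the two sides at ωB97M-V/def2-TZVP//B3LYP-D3(BJ)/def2-SVP in the gas phase for the cyclopropyl member, -48.6 kcal/mol, is higher than that for the methoxycarbonyloxy member, -50.8 kcal/mol.

For the geometry calculation itself, the barrier in electronic energy above the separated molecules at B3LYP-D3(BJ)/def2-SVP in the gas phase for the cyclopropyl member, 8.0 kcal/mol, is higher than that for the methoxycarbonyloxy member, 5.9 kcal/mol.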